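For the step `[N:7](CCC[CH2:1][Br:5])(CC(=O)N1[C@@H](CC=N1)C#N)[C@@H]1C[C@@H]2C[C@H]1CC2>>C1[C@@H](C#N)N(N=C1)C(C[N+:7]1([C@@H]2C[C@H]3CC[C@@H]2C3)[CH2:1]CCC1)=O.[Br-:5]`, which bonds change, what does the transition state look like, and what is the barrier?

N7 is an amine nitrogen with three carbon groups on it: a bridged bicyclic group, a methylene that links it to a carbonyl group, and a chain of four carbons. C1 is the terminal carbon of that chain, a methylene group that bears Br5. Apart from Br5, only hydrogens and the rest of the chain sit on C1. Beyond the carbonyl group lies a five-membered ring with two nitrogens, and this ring carries the cyano group.

The step is a displacement of bromide by an amine of the same chain, which closes a ring. N7-C1 forms and C1-Br5 breaks. The product side shows `N1N(C(=O)C[N+]2(CCCC2)[C@H]2[C@@H]3CC[C@H](C2)C3)[C@H](C#N)CC=1`, with a positive formal charge on the nitrogen, beside `[Br-]`. The new ring of the product has five members.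

How stretched is C1-Br5 in the transition state, and how close has N7 come to C1? The reactant has C1-Br5 measuring 1.95 Å at the start of the path. The saddle point shows 2.11 Å for N7-C1 and 2.51 Å for C1-Br5 at the saddle. The product has N7-C1 of length 1.53 Å at the path's product end.

What do the bond orders say about this saddle point? In this answer, the bond orders are Wiberg's, computed with GFN2-xTB. The structure has N7-C1 with a bond order of 0.29 in the transition state and C1-Br5 with a bond order of 0.56.

The energies come next. The neural network potential OrbMol v2 gave the energies and coordinates. Throughout, the measure is gas-phase electronic energy, from the path's first minimum, unless noted.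

How high is the step? The climb comes out as a barrier of 27.3 kcal/mol. Where does the step finish? The calculation arrives at a reaction energy that comes to 7.5 kcal/mol from start to end of the path, where the products stay together as an ion pair. The path was followed from a single initial conformer. The potential approximates ωB97M-V in def2-TZVPD. The reaction energy is uphill only because nothing solvates the ions in the gas phase: in a polar solvent such a ring closure runs downhill, to the ammonium salt.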